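Question: for the addition of `N#C[C:9]#[N+:8][O-:3]` to `N#C[C:7]1=[CH:6]CCC1`, how does the computed barrier differ among the four levels applied to one set of optimised structures?

The bonds change within a ring of five reacting atoms at the saddle point: C9, N8 and O3 from `N#C[C:9]#[N+:8][O-:3]`, C6 and C7 from `N#C[C:7]1=[CH:6]CCC1`. In the first molecule C9 carries a cyano group and is drawn with a triple bond to N8, which bears a formal positive charge; O3, joined to N8, bears the formal negative charge. In the second molecule C7 and C6 share the double bond of a five-membered carbocycle, and C7 carries a cyano group while C6 carries a hydrogen. The whole step is `N#C[C:9]#[N+:8][O-:3].N#C[C:7]1=[CH:6]CCC1>>N#C[C:9]1=[N:8][O:3][C@@:7]2(C#N)CCC[C@@H:6]12`. Two bonds form: C9-C6 is a new bond and O3-C7 is a new bond. Within the same step C9-N8 drops to a double bond and C6-C7 drops to a single bond. The product `N#C[C:9]1=[N:8][O:3][C@@:7]2(C#N)CCC[C@@H:6]12` holds a new five-membered heterocycle fused to the carbocycle along the bond between C6 and C7.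

The saddle point and the minima on both sides were optimised at B3LYP-D3(BJ)/def2-SVP in the gas phase; every other level is a single point on those structures. What is open, then: what does each change of level do to the barrier, which way and by how much? And how high is the barrier at each of them?

An energy needs its convention stated: barriers are counted from the separated molecules; unless something else is named they are given in electronic energy, in the gas phase, at B3LYP-D3(BJ)/def2-SVP.

The shifts come before the barriers, with the other basis set for the geometry's own level taken ahead of the two remaining levels. According to the calculation, going from B3LYP-D3(BJ)/def2-SVP to B3LYP-D3(BJ)/6-31G(d)//B3LYP-D3(BJ)/def2-SVP, in electronic energy in the gas phase, lowers the barrier, counted from the separated molecules, by 1.8 kcal/mol. For the next level, going from B3LYP-D3(BJ)/def2-SVP to M06-2X/6-311+G(d,p)//B3LYP-D3(BJ)/def2-SVP, in electronic energy in the gas phase, raises the barrier, counted from the separated molecules, by 4.6 kcal/mol. For the remaining one, going from B3LYP-D3(BJ)/def2-SVP to ωB97X-D/def2-SVP//B3LYP-D3(BJ)/def2-SVP, in electronic energy in the gas phase, raises the barrier, counted from the separated molecules, by 3.7 kcal/mol.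

Now the barriers themselves, in the same order. The geometry's own level yields an 8.9 kcal/mol barrier in electronic energy above the separated molecules at B3LYP-D3(BJ)/def2-SVP in the gas phase. The single point with the other basis set comes out as a 7.2 kcal/mol barrier in electronic energy above the separated molecules at B3LYP-D3(BJ)/6-31G(d)//B3LYP-D3(BJ)/def2-SVP in the gas phase. Next stands a 13.5 kcal/mol barrier in electronic energy above the separated molecules at M06-2X/6-311+G(d,p)//B3LYP-D3(BJ)/def2-SVP in the gas phase. The list of barriers closes with a 12.6 kcal/mol barrier in electronic energy above the separated molecules at ωB97X-D/def2-SVP//B3LYP-D3(BJ)/def2-SVP in the gas phase.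

What separates the product from the two starting molecules in energy? The computed answer at the geometry's own level is a -38.2 kcal/mol reaction energy in electronic energy between the separate, relaxed molecules of the two sides at B3LYP-D3(BJ)/def2-SVP in the gas phase. With the other basis set the step has a -42.3 kcal/mol reaction energy in electronic energy between the separate, relaxed molecules of the two sides at B3LYP-D3(BJ)/6-31G(d)//B3LYP-D3(BJ)/def2-SVP in the gas phase. Then comes a -47.7 kcal/mol reaction energy in electronic energy between the separate, relaxed molecules of the two sides at M06-2X/6-311+G(d,p)//B3LYP-D3(BJ)/def2-SVP in the gas phase. The fourth value is a -46.4 kcal/mol reaction energy in electronic energy between the separate, relaxed molecules of the two sides at ωB97X-D/def2-SVP//B3LYP-D3(BJ)/def2-SVP in the gas phase.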